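`COC(=O)[CH:3]=[N+:4]=[N-:1].c1ccc(C[C:9]#[CH:8])nc1`

The ring in which the bonds change holds five atoms: C3, N4 and N1 from the diazo ester, C9 and C8 from the alkyne. The reaction as drawn is `COC(=O)[CH:3]=[N+:4]=[N-:1].c1ccc(C[C:9]#[CH:8])nc1>>COC(=O)[C@@H:3]1[N:4]=[N:1][CH:8]=[C:9]1Cc1ccccn1`.

As drawn, from left to right, this step is a 1,3-dipolar cycloaddition of a diazo compound to an alkyne.

In the diazo ester, C3 carries the ester group and one hydrogen and is bonded to N4, which is bonded in turn to the terminal N1. N4 bears the formal positive charge and N1 the formal negative charge. In the alkyne, C8 is the terminal carbon with its hydrogen, and C9 carries a methylene group that links it to the pyridine ring, at the carbon next to the ring nitrogen.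

Two bonds form, C3-C9 and N1-C8. As drawn, the ester-bearing C3 joins the substituted alkyne carbon C9, and N1 joins the terminal carbon C8. C3-N4 drops to a single bond, and C9-C8 drops to a double bond. N4-N1 is drawn double on both sides. The formal charges on N4 and N1 are gone in the drawn product, and C3 is a stereocentre there, with its hydrogen and the ester group. In the transition state the carbonyl group on C3 is s-trans, its oxygen on the side of its bond to C3 away from the double bond C3-N4.

The level is B3LYP-D3(BJ)/def2-SVP in the gas phase, the energies are given in electronic energy and a barrier is counted from the complex of the two partners, unless something else is named. Charges are IAO charges and bond orders are Wiberg bond orders in the IAO basis.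

Which distances separate C3 from C9 and N1 from C8 near the start of the stretch, and what energy goes with them? Once 3% of the stretch of the path in which the bonds change lies behind, the electronic energy at B3LYP-D3(BJ)/def2-SVP in the gas phase has come to 13.2 kcal/mol above the complex of the two partners; C3-C9 measures 2.58 Å (bond order 0.06), N1-C8 measures 2.52 Å (0.07).

Where does the transition state lie? The transition state is reached at 34% of the stretch of the path in which the bonds change.

How far have the two forming bonds come there? Early or late is judged here by the bond orders: on average the two forming bonds have come 29% of their way at the transition state (early under 40%, late over 60%), which makes it early; the place on the way, in per cent of the stretch, is a second measure.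

How high is the barrier? The calculation gives a 23.0 kcal/mol barrier in electronic energy above the complex of the two partners at B3LYP-D3(BJ)/def2-SVP in the gas phase. Beside it stands a 25.0 kcal/mol barrier in electronic energy above the complex of the two partners at ωB97M-V/def2-TZVP//B3LYP-D3(BJ)/def2-SVP in the gas phase.

The path has a single stage.

Past the saddle point, how long are C3-C9 and N1-C8, and at what energy? Once 96% of the stretch of the path in which the bonds change lies behind, the electronic energy at B3LYP-D3(BJ)/def2-SVP in the gas phase has come to 29.7 kcal/mol below the complex of the two partners; C3-C9 measures 1.55 Å (bond order 0.96), N1-C8 measures 1.56 Å (1.01).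

The point at 96% of that stretch is not the path's end: its energy stands 9.8 kcal/mol above the minimum at the product end of the path. The step as drawn has a reaction energy of -39.5 kcal/mol in electronic energy between the minima at the two ends of the path at B3LYP-D3(BJ)/def2-SVP in the gas phase.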